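The diene `CS/[CH:2]=[CH:9]/[CH:6]=[CH2:8]` bears a methylthio group on its terminal carbon C2, and its other terminal carbon C8 is a methylene end with no substituent. Between them stand C9 and C6. The aldehyde `FC[CH:1]=[O:7]` carries a fluoromethyl group on the carbonyl carbon C1, and O7 is the carbonyl oxygen. Each end of the diene must bond to one atom of the carbonyl group, and a six-membered ring holding one oxygen closes.

Two pairings are possible. In the meta pairing, drawn in `CS/[CH:2]=[CH:9]/[CH:6]=[CH2:8].FC[CH:1]=[O:7]>>CS[C@H:2]1[CH:9]=[CH:6][CH2:8][C@@H:1](CF)[O:7]1`, C8-C1 and C2-O7 form, and sulfur and oxygen then share C2. In the ortho pairing, drawn in `CS/[CH:2]=[CH:9]/[CH:6]=[CH2:8].FC[CH:1]=[O:7]>>CS[C@@H:2]1[CH:9]=[CH:6][CH2:8][O:7][C@H:1]1CF`, C2-C1 and C8-O7 form, and the carbons bearing sulfur and the fluoromethyl group become neighbours. In both, C1-O7, C8-C6 and C9-C2 drop to single bonds, and C6-C9 rises to a double bond. Each pairing comes in an endo and an exo form with the same bonds changing. The four paths end in four products: the endo meta path in `CS[C@H]1C=CC[C@@H](CF)O1`, the exo ortho path in `CS[C@@H]1C=CCO[C@H]1CF`, the endo ortho path in `CS[C@@H]1C=CCO[C@@H]1CF` and the exo meta path in `CS[C@H]1C=CC[C@H](CF)O1`.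

From the structures the forecaster reasoned that the methylthio group would place the largest coefficient of the diene's highest occupied orbital on C8. It reasoned that the empty orbital of the aldehyde would be concentrated on C1. The forecaster expected that C8 would pair with C1 and C2 with O7. Sulfur and oxygen on one carbon should add further stabilisation. The ortho pairing would put the carbonyl carbon on the small-coefficient terminus bearing the sulfur. Both ortho barriers should lie above both meta barriers. Within each pairing the forecaster expected that endo would edge out exo through favourable contact between the polar carbon-fluorine bond and the diene pi system. The sequence of barriers would then run endo meta, exo meta, endo ortho, exo ortho.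

Here the level is ωB97M-V/def2-TZVP//B3LYP-D3(BJ)/def2-SVP in the gas phase, energies are told in electronic energy and a barrier is measured from the separated molecules, save where something else is named. The blind forecast that the barriers would rise in the order the endo meta path, the exo meta path, the endo ortho path and the exo ortho path holds as far as the calculation tells them apart: in rising order of the barrier in electronic energy above the separated molecules at ωB97M-V/def2-TZVP//B3LYP-D3(BJ)/def2-SVP in the gas phase: the endo meta path, 16.8 kcal/mol; the exo meta path, 18.6 kcal/mol; the endo ortho path, 24.1 kcal/mol, and the exo ortho path, 25.0 kcal/mol, about the same.

Within the meta pairing, the endo meta path is favoured over the exo meta path, of the paths computed, and the barrier in electronic energy above the separated molecules at ωB97M-V/def2-TZVP//B3LYP-D3(BJ)/def2-SVP in the gas phase of the exo meta path lies 1.8 kcal/mol above that of the endo meta path. Across the two pairings, the barrier in electronic energy above the separated molecules at ωB97M-V/def2-TZVP//B3LYP-D3(BJ)/def2-SVP in the gas phase of the endo ortho path lies 7.3 kcal/mol above that of the endo meta path, and the barrier in electronic energy above the separated molecules at ωB97M-V/def2-TZVP//B3LYP-D3(BJ)/def2-SVP in the gas phase of the exo ortho path lies 8.2 kcal/mol above that of the endo meta path.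

Attention now turns to the transition states, each with the reacting atoms in a ring of six atoms. Bond orders are Wiberg bond orders in the IAO basis, at B3LYP-D3(BJ)/def2-SVP. Starting from the meta pairing, C8-C1 stands at 54% of its change in bond order at the transition state of the endo meta path, and C2-O7 stands at 23% of its change in bond order. At the transition state of the endo meta path, C2-O7 is less advanced than C8-C1, and the transition state of the endo meta path is early. C8-C1 stands at 53% of its change in bond order at the transition state of the exo meta path, and C2-O7 stands at 23% of its change in bond order. At the transition state of the exo meta path, C8-C1 is further along than C2-O7, and the transition state of the exo meta path is early.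

For the ortho pairing, C2-C1 stands at 46% of its change in bond order at the transition state of the endo ortho path, and C8-O7 stands at 44% of its change in bond order. C2-C1 and C8-O7 are about equally far along at the transition state of the endo ortho path, and the transition state of the endo ortho path is central. C2-C1 stands at 42% of its change in bond order at the transition state of the exo ortho path, and C8-O7 stands at 42% of its change in bond order. At the transition state of the exo ortho path, C2-C1 and C8-O7 are about equally far along, and the transition state of the exo ortho path is central. For the balance between the two forming bonds, in rising order of the synchronicity at the transition state: the endo meta path, 0.60, and the exo meta path, 0.60, about the same; the endo ortho path, 0.98, and the exo ortho path, 0.99, about the same.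

Barriers from the level of the geometries are also at hand: the meta pairing has a 10.7 kcal/mol barrier in electronic energy above the separated molecules at B3LYP-D3(BJ)/def2-SVP in the gas phase on the endo meta path and a 13.3 kcal/mol barrier in electronic energy above the separated molecules at B3LYP-D3(BJ)/def2-SVP in the gas phase on the exo meta path. The ortho pairing has a 17.3 kcal/mol barrier in electronic energy above the separated molecules at B3LYP-D3(BJ)/def2-SVP in the gas phase on the endo ortho path and a 17.7 kcal/mol barrier in electronic energy above the separated molecules at B3LYP-D3(BJ)/def2-SVP in the gas phase on the exo ortho path.

Turning to the products, in rising order of the reaction energy in electronic energy between the separate, relaxed molecules of the two sides at ωB97M-V/def2-TZVP//B3LYP-D3(BJ)/def2-SVP in the gas phase: the exo meta path, -32.3 kcal/mol; the endo meta path, -30.2 kcal/mol; the exo ortho path, -28.3 kcal/mol, and the endo ortho path, -28.0 kcal/mol, about the same. Does the reaction energy go along with the barrier here? Among the four paths, in four of the five pairs that differ in both, the lower barrier in electronic energy above the separated molecules at ωB97M-V/def2-TZVP//B3LYP-D3(BJ)/def2-SVP in the gas phase goes with the lower reaction energy between the separate, relaxed molecules of the two sides, in the other one with the higher.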